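What does it cost to make the one new bond in this step? We write the step on the board: `c1(OC)[c:4]c(N(C(C(C)(C)c2ccccc2)=O)C[CH:2]=[CH2:8])ccc1N1CCN(C(c2ccccc2)=O)CC1>>N1(C(=O)C(c2ccccc2)(C)C)C[C@@H:2]([c:4]2c(OC)c(N3CCN(C(c4ccccc4)=O)CC3)ccc21)[CH2:8]`. This is a five-membered ring closure by an aryl radical on an allyl group.

We read the left side of the board. C4 is the ring carbon of the benzene ring that carries the open valence, and its two neighbours in that ring are the carbon bearing the methoxy group and the carbon bearing the amide nitrogen. That nitrogen also carries the allyl group, and C2 and C8 are the two carbons of its double bond. The carbon next to the methoxy-bearing one holds a piperazine ring with a benzoyl group.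

Now the right side. The benzene ring carries a fused five-membered ring that contains the amide nitrogen. C2-C4 forms, and C8-C2 becomes a single bond. C8 is now a methylene carbon with the open valence.

How close are C2 and C4 at the saddle point, and how much has the double bond stretched there? The calculation places C2-C4 measuring 2.23 Å at the transition state, and beside it C8-C2 measuring 1.36 Å in the transition state.

What do the drawn structures offer for comparison? We set C8-C2 measuring 1.32 Å at the reactant end next to C8-C2 measuring 1.49 Å at the product end. The new ring has C2-C4 of length 1.51 Å at the path's end.

So we return to our opening question. For the energies, barriers start from the starting minimum, as gas-phase free energy (1 atm, 298 K, Grimme's treatment of low modes). The neural network potential OrbMol v2 supplied the geometries and energies. What we pay for C2-C4 is a barrier of 10.1 kcal/mol. The barrier rests on one initial conformer.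

And where does the step finish? The ring closure comes with a -28.5 kcal/mol reaction energy, from start to end of the path. The potential aims to copy ωB97M-V/def2-TZVPD.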